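Distrust every line of the drawing until it has been checked against the labels. Start at the reactant end of the path, where each bond still stands as drawn: `COC(=O)C[N+:5](=[CH2:2])[O-:9].CC/[CH:4]=[CH:6]/C>>CC[C@H:4]1[CH2:2][N:5](CC(=O)OC)[O:9][C@@H:6]1C`.

The step drawn here, read from left to right, is a 1,3-dipolar cycloaddition of a nitrone to an alkene.

Read the left side atom by atom. In `COC(=O)C[N+:5](=[CH2:2])[O-:9]`, C2 is a methylene end, double-bonded to N5. N5 carries the formal positive charge and a side chain that ends in the ester group, and O9 carries the formal negative charge. In `CC/[CH:4]=[CH:6]/C`, C4 bears an ethyl group, C6 bears a methyl group, and the double bond C4-C6 is drawn trans.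

Now check the right side, `CC[C@H:4]1[CH2:2][N:5](CC(=O)OC)[O:9][C@@H:6]1C`. Two bonds form, C2-C4 and O9-C6. C2-N5 drops to a single bond, and C4-C6 drops to a single bond. The drawn product carries a five-membered ring of C2, N5, O9, C6 and C4, and its formal charges are gone. The ethyl group stays on C4, the methyl group stays on C6, and the ester side chain stays on N5. Both C4 and C6 are drawn as stereocentres.

The drawing offers a list of atoms and nothing on heights or distances. Those are for the calculation to say, and its terms come next. Unless something else is named, barriers are counted from the complex of the two partners and given in electronic energy, in the gas phase, at B3LYP-D3(BJ)/def2-SVP. Bond orders are Wiberg bond orders in the IAO basis.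

How far apart do C2 and C4 stand on the climb, and O9 and C6? Once 1% of the stretch of the path in which the bonds change lies behind, the electronic energy at B3LYP-D3(BJ)/def2-SVP in the gas phase has come to 5.3 kcal/mol above the complex of the two partners; C2-C4 measures 2.76 Å (bond order 0.05), O9-C6 measures 2.63 Å (0.05).

The transition state of this step is exo, with the methyl group on C6 as the reference group. Where on the path does it lie? The transition state lies at 48% of the stretch of the path in which the bonds change.

How high is that saddle point? The calculation reaches it with a 14.1 kcal/mol barrier in electronic energy above the complex of the two partners at B3LYP-D3(BJ)/def2-SVP in the gas phase. Beside it stands a 17.2 kcal/mol barrier in electronic energy above the complex of the two partners at ωB97M-V/def2-TZVP//B3LYP-D3(BJ)/def2-SVP in the gas phase.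

How far have the two forming bonds come at the transition state? At the transition state the two forming bonds stand, on average, at 36% of their change in bond order; under 40% counts as early and over 60% as late, so it is early; the per cent of the stretch measures something else, the place on the way. Along the path the bonds change in one stage.

Back to C2-C4 and O9-C6: what do they measure further along? Once 49% of the stretch of the path in which the bonds change lies behind, the electronic energy at B3LYP-D3(BJ)/def2-SVP in the gas phase has come to 14.1 kcal/mol above the complex of the two partners; C2-C4 measures 2.14 Å (bond order 0.41), O9-C6 measures 2.19 Å (0.32).

At 49% of that stretch the path is not yet at its end: the energy there lies 40.1 kcal/mol above the minimum at the product end of the path. Next comes a reaction energy that comes to -26.0 kcal/mol in electronic energy between the minima at the two ends of the path at B3LYP-D3(BJ)/def2-SVP in the gas phase.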